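`C[C:2](C/[C:6](C)=[C:3](\N)O)=[O:1]`

Look for C2-C6 and C3-O1, the two bonds that have to be made, and for C3-C6 and C2-O1, the two double bonds that each drop to a single bond, in `C[C:2](C/[C:6](C)=[C:3](\N)O)=[O:1]>>C[C@:2]12C[C@@:6]1(C)[C@:3](N)(O)[O:1]2`. The class of this step gathers steps that start from one molecule, drawn from a public data set and recomputed alike, in each of which, as here, a carbon-carbon bond forms, a carbon-oxygen bond forms, a carbon-carbon double bond becomes a single bond and a carbon-oxygen double bond becomes a single bond. For the class it counts which bonds change and which of them share an atom, nothing else in the molecule; no member has more than 9 non-hydrogen atoms. What do you start from? You start from one open chain with two double bonds in it. At one end stands C2, a ketone carbon that carries a methyl group and is double-bonded to O1. A methylene group links C2 to C6, and C6 bears a methyl group of its own. C6 is double-bonded to C3, and C3 carries an amino group and a hydroxyl group. What is new in the product? You now have a three-membered ring of C2, the methylene carbon and C6, fused along C2-C6 to a four-membered ring of C2, C6, C3 and O1. O1 now bridges C2 and C3, and C3 holds the amino group, the hydroxyl group and O1 on one carbon. Each of C2, C6 and C3 is drawn as a stereocentre with four single bonds, and the molecule has no double bond. Both barriers are electronic energies in the gas phase, counted from the minimum at the reactant end of the path, on geometries from B3LYP-D3(BJ)/def2-SVP. 55.3 kcal/mol at M06-2X/def2-TZVP, 54.1 kcal/mol at ωB97M-V/def2-TZVP: this step's barrier moves by -1.2 kcal/mol between the two. Eight of ten of the 118 steps of its class computed alike show a move between -2.7 kcal/mol and -0.7 kcal/mol, with a median of -1.8 kcal/mol: this step lies inside that span. For a next step of this class computed alike: add the class's median to the barrier at M06-2X/def2-TZVP and allow for 1.1 kcal/mol: in eight of ten or more of these steps the sum lay that near the barrier at ωB97M-V/def2-TZVP. This step's own barriers, 55.3 kcal/mol at M06-2X/def2-TZVP and 54.1 kcal/mol at ωB97M-V/def2-TZVP, differ by 1.2 kcal/mol; the class's median added gives a sum of 53.5 kcal/mol, 0.6 kcal/mol away: within the allowance. This step is itself among the 118 steps counted.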